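The first thought on seeing the structures comes from the drawing of the step itself: `O=[N+]([O-])c1ccc(/[CH:2]=[CH:4]/[CH2:1][O:5][C:6](C(F)(F)F)=[NH:8])cc1>>O=[N+]([O-])c1ccc([C@H:2]([NH:8][C:6](C(F)(F)F)=[O:5])[CH:4]=[CH2:1])cc1`. The step drawn here, read from left to right, is a [3,3]-sigmatropic rearrangement of an allylic imidate to an amide (the Overman type). As drawn, N8-C2 forms and O5-C1 breaks. C6-O5 rises to a double bond and N8-C6 drops to a single bond. On the carbon side of the drawing, C1-C4 rises to a double bond and C4-C2 drops to a single bond. C6 bears the trifluoromethyl group and C2 bears the para-nitrophenyl ring.

The forecaster reasoned that the six atoms C1, O5, C6, N8, C2 and C4 would form a cyclic transition state. It reasoned that the imidate oxygen should leave readily because the carbon-nitrogen double bond would convert into a stronger carbon-oxygen double bond. The forecaster expected the allylic fragment to carry partial positive charge, concentrated at the benzylic carbon C2. As a strongly electron-withdrawing group the para-nitrophenyl ring should destabilize this charge and should raise the barrier. The trifluoromethyl group should make the imidate nitrogen less nucleophilic, and the forecaster reasoned that this would work against easy bond formation. Loss of conjugation between the alkene and the aryl ring would be a further penalty. The forecaster concluded that the barrier would stand somewhat above that of an unsubstituted aryl or alkyl case. For the geometry, the forecaster pictured the breaking O5-C1 bond as already stretched. It pictured the forming N8-C2 bond as still long since attack would occur at a substituted, conjugated carbon. The forecaster judged bond breaking and bond forming both to be partially advanced, and it concluded that the transition state would be central.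

The calculation locates a saddle point with a single imaginary frequency of 373i cm-1, and its six reacting atoms form a ring in a chair shape. The bond that breaks starts as O5-C1 measuring 1.44 Å at the reactant end of the path, and the optimised saddle point has O5-C1 measuring 2.07 Å at the transition state. The forecast of 2.05 Å for O5-C1 turned out 0.02 Å too short, which counts as a hit. The product carries the new bond as N8-C2 measuring 1.47 Å at the product end of the path, and the saddle point has N8-C2 measuring 2.22 Å at the transition state. For the bond across the ring, the forecast of 2.30 Å for N8-C2 turned out 0.08 Å too long, which counts as a hit.

Lengths give only part of the account of the ring. Bond orders are Wiberg bond orders in the IAO basis and charges are IAO charges, at B3LYP-D3(BJ)/def2-SVP. The two partial bonds appear as N8-C2 with a bond order of 0.29 at the transition state and O5-C1 with a bond order of 0.31. On the heteroatom side of the ring stand C6-O5 with a bond order of 1.43 and N8-C6 with a bond order of 1.52. On the carbon side stand C1-C4 with a bond order of 1.49 and C4-C2 with a bond order of 1.42. How far has each partial bond come? N8-C2 has covered 30% of the way to its product bond order, and O5-C1 has covered 66% of the way to its product bond order. On average the two forming and breaking bonds stand at 48% of their change in bond order. As to the position of the saddle point, the blind forecast that the transition state would be central holds: the saddle point is central. Along the path O5-C1 changes before N8-C2, and along the path the bonds change in one stage. The motion across the saddle point divides as well: of the stretching of the two forming and breaking bonds in the imaginary mode, O5-C1 makes up 55%.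

Energies are the remaining question. Unless something else is named, an energy here is an electronic energy at ωB97M-V/def2-TZVP on geometries from B3LYP-D3(BJ)/def2-SVP in the gas phase and a barrier is counted from the reactant at its lowest located minimum. The drawn step has a reaction energy that comes to -12.4 kcal/mol in electronic energy between the reactant and the product, each at its lowest located minimum at ωB97M-V/def2-TZVP//B3LYP-D3(BJ)/def2-SVP in the gas phase. Two continuum media give a first reading of the climb from the reactant. At B3LYP-D3(BJ)/def2-SVP, in electronic energy, a conductor-like polarizable continuum model of toluene in place of the gas phase lowers the barrier, counted from the reactant at its lowest located minimum, by 1.3 kcal/mol. At B3LYP-D3(BJ)/def2-SVP, in electronic energy, a conductor-like polarizable continuum model of acetonitrile in place of the gas phase lowers the barrier, counted from the reactant at its lowest located minimum, by 2.5 kcal/mol. The gas-phase climb itself remains to be read across the methods. Level after level on the same structures (the saddle point and the minima on both sides, from B3LYP-D3(BJ)/def2-SVP), the barrier in electronic energy above the reactant at its lowest located minimum in the gas phase reads 32.6 kcal/mol at B3LYP-D3(BJ)/def2-SVP, 38.7 kcal/mol at M06-2X/6-311+G(d,p), 40.1 kcal/mol at M06-2X/def2-TZVP, 36.2 kcal/mol at ωB97X-D/6-311+G(d,p) and 37.1 kcal/mol at ωB97M-V/def2-TZVP. The blind forecast of 28.0 kcal/mol for the barrier in electronic energy above the reactant at its lowest located minimum at ωB97M-V/def2-TZVP//B3LYP-D3(BJ)/def2-SVP in the gas phase turned out 9.1 kcal/mol too low.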